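On seeing `O=[N+:6]([C:5]1([C:4](=[O:7])[O-:1])CC(c2ccco2)(c2ccco2)C1)[O-:9]>>[O:7]=[C:4]=[O:1].[O-][N+:6](=[C:5]1CC(c2ccco2)(c2ccco2)C1)[O-:9]`, the forecaster thought of the electron pair of the breaking C4-C5 bond and expected it to stay on C5.

The step drawn here, read from left to right, is a loss of carbon dioxide from a nitroacetate anion.

The drawing shows C5 bearing both the carboxylate carbon C4 and the nitrogen N6 of the nitro group. C5 belongs to a four-membered ring, and the opposite ring carbon carries two furyl groups. The products are carbon dioxide, with C4 between O7 and O1, and an anion in which C5 is drawn double-bonded to N6.

What would set the height of the barrier? The forecaster judged the nitro group to be the controlling feature, an excellent acceptor that would stabilise the negative charge developing at C5 as the bond stretched. The forecaster reasoned that C5-N6 would acquire double-bond character along the way, and that the cleavage would be considerably easier than in a simple alkyl carboxylate. The carboxylate should also gain stability as it straightened toward carbon dioxide. Flattening C5 within its four-membered ring toward a planar product carbon should work the other way and temper that stabilisation. The forecaster judged the two furyl groups to be remote spectators, and it assumed that the polar continuum would solvate the starting anion and the product anion roughly alike. The barrier should therefore be largely intrinsic. The forecaster inferred a single figure for it from this balance.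

Where on the path should the transition state stand? The forecaster pictured C4-C5 already stretched and the carboxylate bending toward linearity, with the product anion still short of planar. The forecaster guessed a definite length for C4-C5 at that point. The forecaster concluded that the transition state would be central between reactant and separated products, and that it would be no clearly late one.

How high is the climb? The level is ωB97M-V/def2-TZVP//B3LYP-D3(BJ)/ma-def2-SVP (with p functions on hydrogen) in a conductor-like polarizable continuum model of water, the energies are given in free energy (harmonic, 1 M) and a barrier is counted from the reactant at its lowest located minimum, unless something else is named; the geometries were optimised in that medium too. The step has to pass a barrier of 18.7 kcal/mol in free energy (harmonic, 1 M) above the reactant at its lowest located minimum at ωB97M-V/def2-TZVP//B3LYP-D3(BJ)/ma-def2-SVP (with p functions on hydrogen) in a conductor-like polarizable continuum model of water. The blind forecast of 22.0 kcal/mol for the barrier in free energy (harmonic, 1 M) above the reactant at its lowest located minimum at ωB97M-V/def2-TZVP//B3LYP-D3(BJ)/ma-def2-SVP (with p functions on hydrogen) in a conductor-like polarizable continuum model of water came out 3.3 kcal/mol too high.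

Where do the separated products lie? The step comes with a reaction energy of 6.1 kcal/mol in free energy (harmonic, 1 M) between the separate, relaxed molecules of the two sides at ωB97M-V/def2-TZVP//B3LYP-D3(BJ)/ma-def2-SVP (with p functions on hydrogen) in a conductor-like polarizable continuum model of water.

How long is the breaking bond at the top of the climb? The optimised reactant has C4-C5 measuring 1.60 Å at the reactant end of the path, and the saddle point has C4-C5 measuring 2.30 Å at the transition state. The forecast of 2.15 Å for C4-C5 came out 0.15 Å too short, which counts as a hit.

What do the electrons do on the way up? The bond orders are of Wiberg's kind, in the IAO basis and the charges are IAO charges, at B3LYP-D3(BJ)/ma-def2-SVP (with p functions on hydrogen). The reactant end has C4 with a charge of 0.51 e at the reactant end of the path and C5 with a charge of 0.02 e. The saddle point has C4 with a charge of 0.63 e at the transition state and C5 with a charge of -0.07 e.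

How far have the bonds come at that point? The ring carbon's side of the structure shows C4-C5 with a bond order of 0.21, beside C5-N6 with a bond order of 1.27 and N6-O9 with a bond order of 1.25. The departing group has O1-C4 with a bond order of 1.80 and O7-C4 with a bond order of 1.81. C4-C5 stands at 76% of its change in bond order. Along the path the bonds change in one stage.

Where, then, does the saddle point stand on the path? The blind forecast that the transition state would be central does not hold: the transition state is late.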